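`C[Se:8]c1ccc(C#N)cc1.C[C:2](=[O:9])[O:5][OH:7]`

Selenium Se8 in `C[Se]c1ccc(C#N)cc1` carries a methyl group and an aryl ring with a cyano group para to it. In `C[C:2](=[O:9])[O:5][OH:7]`, O7 bears H7 and is bound to O5. O5 sits on C2, which also holds the carbonyl oxygen O9 and a methyl group. The whole step is drawn as `C[Se:8]c1ccc(C#N)cc1.C[C:2](=[O:9])[O:5][OH:7]>>C[Se@:8](c1ccc(C#N)cc1)=[O:7].C[C:2]([OH:9])=[O:5]`.

The step drawn here, read from left to right, is an oxidation of a selenide to the selenoxide by a peracid.

Which bonds change? As drawn, Se8-O7 forms and H7-O9 forms, while O7-H7 breaks and O7-O5 breaks. On the acid side, C2-O9 drops to a single bond and O5-C2 rises to a double bond.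

How high should the climb be? The forecaster reasoned that the high-lying lone pair of selenium would attack the electrophilic oxygen O7 readily. It thought that the weak O7-O5 bond should stretch easily. It reasoned that the para cyano group would dull selenium and raise the barrier a little.

What should the overall energy be? The forecaster argued that a strong selenium-oxygen double bond would replace a weak oxygen-oxygen single bond. It reasoned that this exchange would release energy, and that a selenium-oxygen bond weaker than its sulfur counterpart would temper the release.

Unless something else is named, an energy here is an electronic energy at ωB97M-V/def2-TZVP on geometries from B3LYP-D3(BJ)/def2-SVP in the gas phase, and a barrier is counted from the separated molecules.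

How high is the saddle point, then? The calculation gives a 15.6 kcal/mol barrier in electronic energy above the separated molecules at ωB97M-V/def2-TZVP//B3LYP-D3(BJ)/def2-SVP in the gas phase. The blind forecast of 12.0 kcal/mol for the barrier in electronic energy above the separated molecules at ωB97M-V/def2-TZVP//B3LYP-D3(BJ)/def2-SVP in the gas phase came out 3.6 kcal/mol too low.

What do other kinds of energy make of it? Zero-point energy is the vibrational energy that a molecule keeps even at absolute zero. Including it leaves a 15.0 kcal/mol barrier in electronic energy with zero-point energy above the separated molecules at ωB97M-V/def2-TZVP//B3LYP-D3(BJ)/def2-SVP in the gas phase. Next comes a 15.3 kcal/mol barrier in enthalpy above the separated molecules at ωB97M-V/def2-TZVP//B3LYP-D3(BJ)/def2-SVP in the gas phase. Beyond it lies a 25.4 kcal/mol barrier in free energy (harmonic, 1 atm) above the separated molecules at ωB97M-V/def2-TZVP//B3LYP-D3(BJ)/def2-SVP in the gas phase. The treatment of the low modes brings a 27.3 kcal/mol barrier in free energy (low modes after Grimme, 1 atm) above the separated molecules at ωB97M-V/def2-TZVP//B3LYP-D3(BJ)/def2-SVP in the gas phase. A change of standard state yields a 23.5 kcal/mol barrier in free energy (harmonic, 1 M) above the separated molecules at ωB97M-V/def2-TZVP//B3LYP-D3(BJ)/def2-SVP in the gas phase. Applied to the low-mode treatment, the same change yields a 25.4 kcal/mol barrier in free energy (low modes after Grimme, 1 M) above the separated molecules at ωB97M-V/def2-TZVP//B3LYP-D3(BJ)/def2-SVP in the gas phase.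

What do other levels say about the same structures? Keeping the structures of the saddle point and of the minima on both sides as B3LYP-D3(BJ)/def2-SVP gave them, the barrier in electronic energy above the separated molecules in the gas phase is 4.2 kcal/mol at B3LYP-D3(BJ)/def2-SVP, 5.0 kcal/mol at B3LYP-D3(BJ)/def2-TZVP, 8.2 kcal/mol at PBE0-D3(BJ)/def2-SVP, 9.4 kcal/mol at PBE0-D3(BJ)/def2-TZVP and 15.6 kcal/mol at ωB97M-V/def2-TZVP. On the basis set, in electronic energy in the gas phase, the change from B3LYP-D3(BJ)/def2-SVP to B3LYP-D3(BJ)/def2-TZVP//B3LYP-D3(BJ)/def2-SVP moves the barrier, counted from the separated molecules, by 0.8 kcal/mol, which counts as about the same. On the functional, in electronic energy in the gas phase, the change from B3LYP-D3(BJ)/def2-SVP to PBE0-D3(BJ)/def2-SVP//B3LYP-D3(BJ)/def2-SVP raises the barrier, counted from the separated molecules, by 4.0 kcal/mol. With both changed, in electronic energy in the gas phase, the change from B3LYP-D3(BJ)/def2-SVP to PBE0-D3(BJ)/def2-TZVP//B3LYP-D3(BJ)/def2-SVP raises the barrier, counted from the separated molecules, by 5.2 kcal/mol.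

And the continuum models? Going from the gas phase to a conductor-like polarizable continuum model of acetonitrile at B3LYP-D3(BJ)/def2-SVP, in electronic energy, moves the barrier, counted from the separated molecules, by 0.0 kcal/mol, which counts as about the same. In the second model, going from the gas phase to the SMD (solvation model based on density) continuum model of acetonitrile at B3LYP-D3(BJ)/def2-SVP, in electronic energy, moves the barrier, counted from the separated molecules, by 0.9 kcal/mol, which counts as about the same. Turning to the other solvent, going from the gas phase to a conductor-like polarizable continuum model of toluene at B3LYP-D3(BJ)/def2-SVP, in electronic energy, moves the barrier, counted from the separated molecules, by 0.2 kcal/mol, which counts as about the same. Its second model completes the set: going from the gas phase to the SMD (solvation model based on density) continuum model of toluene at B3LYP-D3(BJ)/def2-SVP, in electronic energy, moves the barrier, counted from the separated molecules, by 0.8 kcal/mol, which counts as about the same.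

Where does the step lead? The path shows a reaction energy of -30.1 kcal/mol in electronic energy between the minima at the two ends of the path at B3LYP-D3(BJ)/def2-SVP in the gas phase. It also shows a reaction energy of -34.0 kcal/mol in electronic energy between the minima at the two ends of the path at ωB97M-V/def2-TZVP//B3LYP-D3(BJ)/def2-SVP in the gas phase. The calculation adds a reaction energy of -28.6 kcal/mol in electronic energy between the separate, relaxed molecules of the two sides at ωB97M-V/def2-TZVP//B3LYP-D3(BJ)/def2-SVP in the gas phase. The blind forecast of -48.0 kcal/mol for the reaction energy in electronic energy between the separate, relaxed molecules of the two sides at ωB97M-V/def2-TZVP//B3LYP-D3(BJ)/def2-SVP in the gas phase came out 19.4 kcal/mol too low.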